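`[H]/[N:4]=[C:2](\[C-:7]=C)[C:8](=[CH2:3])[CH2+:5]`

The bond that has to be given up is C2-C8, and no new bond is made in return. In the reactant `[H]/[N:4]=[C:2](\[C-:7]=C)[C:8](=[CH2:3])[CH2+:5]`, C2 is the imine carbon: it carries the nitrogen N4, the formally anionic carbon C7 with its terminal methylene group, and C8. C8 in turn holds the methylene carbon C3 by a double bond and the formally cationic methylene carbon C5 by a single bond. Once C2-C8 breaks, the molecule falls into two cumulated fragments, `C=[C:7]=[C:2]=[NH:4]` and `[CH2:3]=[C:8]=[CH2:5]`. In the drawn structures C2-C7 rises to a double bond on the nitrogen-bearing fragment, and C5-C8 rises to a double bond on the three-carbon fragment, so the two formal charges of the reactant are gone in the products. The whole step reads `[H]/[N:4]=[C:2](\[C-:7]=C)[C:8](=[CH2:3])[CH2+:5]>>C=[C:7]=[C:2]=[NH:4].[CH2:3]=[C:8]=[CH2:5]`.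

The saddle point of this fragmentation, and the minima on both sides of it, were optimised at B3LYP-D3(BJ)/def2-SVP in the gas phase; the remaining levels are single points on those geometries. What this case can show is limited to one matter. How high is the barrier to cleaving one carbon-carbon bond in a species drawn with separated charges, and how far does the answer depend on the level at which the energy is evaluated? What does the dispersion term contribute on its own? A convention is needed at this point: unless something else is named, an energy here is an electronic energy at B3LYP-D3(BJ)/def2-SVP in the gas phase, and a barrier is counted from the minimum at the reactant end of the path.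

The shifts come before the absolute values, beginning with the dispersion correction within the geometry's own level: at B3LYP-D3(BJ)/def2-SVP, in electronic energy, the D3(BJ) dispersion term moves the barrier, counted from the minimum at the reactant end of the path, by 0.2 kcal/mol, which counts as about the same. Next comes the first of the two levels with the triple-zeta basis set, where, in electronic energy in the gas phase, the change from B3LYP-D3(BJ)/def2-SVP to M06-2X/def2-TZVP//B3LYP-D3(BJ)/def2-SVP lowers the barrier, counted from the minimum at the reactant end of the path, by 5.6 kcal/mol. For the second of them, in electronic energy in the gas phase, the change from B3LYP-D3(BJ)/def2-SVP to ωB97M-V/def2-TZVP//B3LYP-D3(BJ)/def2-SVP lowers the barrier, counted from the minimum at the reactant end of the path, by 5.8 kcal/mol. These statements concern this saddle point only; they carry no judgement on which value is to be trusted, and nothing in the calculations addresses that matter.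

With the shifts in hand, the barriers themselves can be set side by side: the barrier in electronic energy above the minimum at the reactant end of the path in the gas phase, always with the saddle point and the minima on both sides as optimised at B3LYP-D3(BJ)/def2-SVP, comes to 13.2 kcal/mol at B3LYP-D3(BJ)/def2-SVP, 13.4 kcal/mol at B3LYP/def2-SVP, 7.6 kcal/mol at M06-2X/def2-TZVP and 7.4 kcal/mol at ωB97M-V/def2-TZVP.

The reaction energies of the fragmentation are a separate quantity and are taken in the same order of levels. The geometry's own level yields a -18.2 kcal/mol reaction energy in electronic energy between the minima at the two ends of the path at B3LYP-D3(BJ)/def2-SVP in the gas phase. Leaving the dispersion term out, the calculation finds a -21.1 kcal/mol reaction energy in electronic energy between the minima at the two ends of the path at B3LYP/def2-SVP//B3LYP-D3(BJ)/def2-SVP in the gas phase. The third entry is a -27.8 kcal/mol reaction energy in electronic energy between the minima at the two ends of the path at M06-2X/def2-TZVP//B3LYP-D3(BJ)/def2-SVP in the gas phase. The series closes with a -28.6 kcal/mol reaction energy in electronic energy between the minima at the two ends of the path at ωB97M-V/def2-TZVP//B3LYP-D3(BJ)/def2-SVP in the gas phase.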